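You stand at the reactant end of the path, and you hold two molecules: the azide `CS(=O)(=O)[N:7]=[N+:9]=[N-:6]` and the alkyne `C[C:3]#[CH:2]`. Here is the whole step as drawn: `CS(=O)(=O)[N:7]=[N+:9]=[N-:6].C[C:3]#[CH:2]>>CS(=O)(=O)[n:7]1[n:9][n:6][c:3](C)[cH:2]1`. The step drawn here, read from left to right, is a 1,3-dipolar cycloaddition of an azide to an alkyne.

What do you see in the azide? A chain of three nitrogens, with N7 carrying the sulfonyl group, N9 in the middle with a formal positive charge, and N6 at the end with a formal negative charge. And in the alkyne? A triple bond between C2 and C3, where C2 bears the hydrogen and C3 bears the methyl group. Now compare the two sides of the arrow. The product as drawn has a five-membered ring. Walk round it and you meet N7, N9, N6, C3 and C2. Which bonds must form? Two of them, N7-C2 and N6-C3, and none breaks. Notice which way round the two molecules are joined: the nitrogen with the sulfonyl group goes to the carbon with the hydrogen, and the end nitrogen goes to the carbon with the methyl group.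

Two conventions, and then we walk. The setting, unless another is named: electronic energy, B3LYP-D3(BJ)/def2-SVP, the gas phase, with a barrier measured from the complex of the two partners. By bond order is meant the Wiberg bond order in the IAO basis, by charge the IAO charge.

Keep your eye on the two pairs of atoms, N7 with C2 and N6 with C3. The point at 25% of the stretch of the path in which the bonds change has an electronic energy at B3LYP-D3(BJ)/def2-SVP in the gas phase of 21.2 kcal/mol above the complex of the two partners, with 2.22 Å for N7-C2 (bond order 0.24), 2.24 Å for N6-C3 (0.25).

Where does the transition state lie? The transition state lies at 29% of the stretch of the path in which the bonds change. How high is it? The calculation gives a barrier of 21.3 kcal/mol in electronic energy above the complex of the two partners at B3LYP-D3(BJ)/def2-SVP in the gas phase. Next to that stands a barrier of 24.5 kcal/mol in electronic energy above the complex of the two partners at ωB97M-V/def2-TZVP//B3LYP-D3(BJ)/def2-SVP in the gas phase.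

How far have N7-C2 and N6-C3 come at that point? The two forming bonds have made 23% of their change in bond order at the transition state, on average: by that measure (under 40% early, over 60% late) it is early; where it lies on the way, in per cent of the stretch, is another measure. Which of the two is further along there? N6-C3 and N7-C2 are about equally far along at the transition state. And over the length of the path, do they change together or one after the other? Along the path N6-C3 and N7-C2 change together. The path has a single stage. When does each bond reach the midway mark of its change? N7-C2 has made half of its change by 53% of the stretch of the path in which the bonds change, and N6-C3 has made half of its change by 53% of that stretch.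

Now stay with N7-C2 and N6-C3 and walk on along the stretch. The point at 98% of the stretch of the path in which the bonds change has an electronic energy at B3LYP-D3(BJ)/def2-SVP in the gas phase of 47.2 kcal/mol below the complex of the two partners, with 1.43 Å for N7-C2 (bond order 1.16), 1.40 Å for N6-C3 (1.23). At 98% of that stretch the path is not yet at its end: the energy there lies 13.2 kcal/mol above the minimum at the product end of the path. For the whole step you have a reaction energy of -60.4 kcal/mol in electronic energy between the minima at the two ends of the path at B3LYP-D3(BJ)/def2-SVP in the gas phase.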